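Notes for later, on one saddle point seen at several levels.

Start with the ring of reacting atoms. At the saddle point of `C=CC/[N+:4]([O-:2])=[CH:7]/c1ccccc1.C[C:6]#[CH:9]>>C=CC[N:4]1[O:2][CH:9]=[C:6](C)[C@H:7]1c1ccccc1`, the atoms O2, N4, C7, C6 and C9 make up a ring of five.

As drawn, from left to right, this step is a 1,3-dipolar cycloaddition of a nitrone to an alkyne.

Reading the left side: N4 carries the allyl chain, a formal plus charge, O2 with its formal minus charge, and a double bond to C7. C7 holds the phenyl ring and one hydrogen. In the alkyne, C6 bears the methyl group, C9 bears a hydrogen, and a triple bond joins the two.

Two bonds form, C7-C6 and O2-C9. C7-N4 drops to a single bond, and C6-C9 ends up as a double bond. In the product, N4 is bonded to O2 and C7, O2 to C9, and C6 to both C9 and C7. The double bond of the allyl chain stays as drawn.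

The saddle point and the minima on both sides were optimised at B3LYP-D3(BJ)/def2-SVP in the gas phase, and each other level here is a single point on those geometries. So, how high is the barrier at each level? And how far apart do the values lie?

For these notes, the setting, unless another is named: electronic energy, B3LYP-D3(BJ)/def2-SVP, the gas phase, with a barrier measured from the separated molecules.

The geometry's own level puts the saddle point at a 13.3 kcal/mol barrier in electronic energy above the separated molecules at B3LYP-D3(BJ)/def2-SVP in the gas phase. The first single point gives a 21.0 kcal/mol barrier in electronic energy above the separated molecules at B3LYP/6-31G(d)//B3LYP-D3(BJ)/def2-SVP in the gas phase. The second one gives a 17.5 kcal/mol barrier in electronic energy above the separated molecules at M06-2X/6-311+G(d,p)//B3LYP-D3(BJ)/def2-SVP in the gas phase.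

Now the whole step, from the separate molecules on the left to the product on the right. The first single point gives a reaction energy of -36.3 kcal/mol in electronic energy between the separate, relaxed molecules of the two sides at B3LYP/6-31G(d)//B3LYP-D3(BJ)/def2-SVP in the gas phase. The second comes out with a reaction energy of -43.6 kcal/mol in electronic energy between the separate, relaxed molecules of the two sides at M06-2X/6-311+G(d,p)//B3LYP-D3(BJ)/def2-SVP in the gas phase. Back at the geometry's own level, the calculation has a reaction energy of -42.7 kcal/mol in electronic energy between the separate, relaxed molecules of the two sides at B3LYP-D3(BJ)/def2-SVP in the gas phase.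

Last, the shifts, taken in the same order as above.

From B3LYP-D3(BJ)/def2-SVP to B3LYP/6-31G(d)//B3LYP-D3(BJ)/def2-SVP the barrier, counted from the separated molecules, rises by 7.7 kcal/mol; both barriers are in electronic energy in the gas phase.

From B3LYP-D3(BJ)/def2-SVP to M06-2X/6-311+G(d,p)//B3LYP-D3(BJ)/def2-SVP the barrier, counted from the separated molecules, rises by 4.2 kcal/mol; both barriers are in electronic energy in the gas phase.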